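`COC(=O)[C:5]1=[C:1](OC(F)(F)F)[C@@H:8]2CC[C@H:9]1[C:7]2=[O:3]`

The carbonyl carbon C7 forms a one-atom bridge between C8 and C9, two ring carbons that each carry one hydrogen. Two methylene groups link C8 and C9 on one side. On the other side lies the double bond C1-C5, with C1 bonded to C8 and C5 bonded to C9. C1 bears a trifluoromethoxy group and C5 bears a methyl ester group, so each end of the bridge has a different substituted neighbour. The reaction as drawn is `COC(=O)[C:5]1=[C:1](OC(F)(F)F)[C@@H:8]2CC[C@H:9]1[C:7]2=[O:3]>>COC(=O)[C:5]1=[CH:9]CC[CH:8]=[C:1]1OC(F)(F)F.[C-:7]#[O+:3]`.

As drawn, from left to right, this step is a cheletropic loss of carbon monoxide from a cyclic ketone to a diene.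

Two bonds break, C8-C7 and C9-C7, and C7 leaves with O3 as carbon monoxide, in which C7-O3 rises to a triple bond. In the remaining ring, C8-C1 and C5-C9 each rise to a double bond, while C1-C5 drops to a single bond. Several questions are open. How far do the two bonds to C7 stretch at the saddle point, and does the substitution make them differ? How far have the ring bonds changed there? What happens to the charge on C7? How high is the barrier?

The path opens with a C8-C7 distance of 1.56 Å at the reactant end of the path and a C9-C7 distance of 1.54 Å. The saddle point, which carries a single imaginary frequency of 484i cm-1, has C8-C7 at 2.25 Å and C9-C7 at 2.00 Å at the transition state. Bond orders are Wiberg bond orders in the IAO basis and charges are IAO charges, at B3LYP-D3(BJ)/def2-SVP. The bond order of C9-C7 at the transition state, 0.45, is larger than that of C8-C7, 0.30. Measured against the whole change, C8-C7 stands at 66% of its change in bond order at the transition state, while C9-C7 stands at 51% of its change in bond order. What does the motion across the saddle point involve? C9-C7 makes up 71% of the stretching of the two breaking bonds in the imaginary mode. The step carries a synchronicity of 0.88 at the transition state, and along the path the bonds change in one stage.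

The ring at this point has a C8-C1 bond order of 1.43 at the transition state, a C5-C9 bond order of 1.31 and a C1-C5 bond order of 1.30. The departing carbonyl unit shows a C7-O3 bond order of 2.27. For its carbon, the calculation has C7 with a charge of 0.40 e at the reactant end of the path and C7 with a charge of 0.21 e at the transition state. Where does this structure stand between the two ends of the step? The transition state is central.

How high is the climb to it? The setting, unless another is named: free energy (low modes after Grimme, 1 M), ωB97M-V/def2-TZVP//B3LYP-D3(BJ)/def2-SVP, the gas phase, with a barrier measured from the reactant at its lowest located minimum. For this step the calculation gives a barrier of 33.0 kcal/mol at ωB97M-V/def2-TZVP//B3LYP-D3(BJ)/def2-SVP in the gas phase, in free energy (low modes after Grimme, 1 M), above the reactant at its lowest located minimum. Where does the step end? It closes with a -5.7 kcal/mol reaction energy at ωB97M-V/def2-TZVP//B3LYP-D3(BJ)/def2-SVP in the gas phase, in free energy (low modes after Grimme, 1 M), between the separate, relaxed molecules of the two sides.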